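`CC(C)(C)O[C:4]([CH2:6][CH2:2][CH:9]=[CH2:8])=[CH2:3]`

A tert-butoxy group, bound through its oxygen, sits on C4 in the reaction `CC(C)(C)O[C:4]([CH2:6][CH2:2][CH:9]=[CH2:8])=[CH2:3]>>CC(C)(C)O[C:4](=[CH2:6])[CH2:3][CH2:8][CH:9]=[CH2:2]`. The step drawn here, read from left to right, is a Cope rearrangement.

What else does C4 carry? It has a double bond to C3, a methylene end that bears two hydrogens, and a single bond to C6. C4 bears no hydrogen. The tert-butyl carbons carry no labels and stand outside the bonds that change.

How are the two double bonds linked? From C4 the chain runs through C6 and C2, both methylene carbons, to C9, which bears one hydrogen and is double-bonded to C8, the second methylene end. Read from end to end, the six carbons stand in the order C3, C4, C6, C2, C9, C8, with a double bond at each end of the chain and the single bond C2-C6 in its middle. The oxygen on C4 is the only group on this chain.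

Which bonds change? The two ends of the chain meet, and the new bond C8-C3 forms. C2-C6 breaks in the same step. C9-C2 rises to a double bond. C6-C4 rises to a double bond. C8-C9 drops to a single bond. C4-C3 drops to a single bond.

What shape do the reacting atoms take at the saddle point? There they form a ring of six atoms, a chair.

What is new in the product? C3 and C8 are now two linked methylene carbons, C6 and C2 are the methylene ends, and C4 keeps its tert-butoxy group. Written without labels, product and reactant are one and the same structure.

On geometries from B3LYP-D3(BJ)/def2-SVP throughout: electronic energies in the gas phase, with barriers from the reactant at its lowest located minimum. 36.9 kcal/mol at B3LYP/def2-SVP, 35.3 kcal/mol at B3LYP-D3(BJ)/def2-SVP: this step's barrier moves by -1.6 kcal/mol between the two. Its class, 506 steps computed alike, has a median of -2.6 kcal/mol for that change, with eight of ten from -5.0 kcal/mol to -1.6 kcal/mol: this step lies at the upper edge of that span. What to allow for on a next step of this class computed alike: 2.4 kcal/mol around the barrier at B3LYP/def2-SVP with the class's median added, as in eight of ten or more of these steps. For this step the sum is 34.3 kcal/mol and the barrier at B3LYP-D3(BJ)/def2-SVP 35.3 kcal/mol: 1.0 kcal/mol apart, within the allowance.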